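The exam question asks for a walk along the path of the step `CC(=O)O[C@:2]1(C)[CH2:3][CH:5]=[N:1]1>>CC(=O)O/[C:2](C)=[N:1]/[CH:5]=[CH2:3]`, from the reactant end to the product end, with the place and the height of its transition state.

C3-C2 breaks. The step makes no bond between atoms that are unbonded in the reactant. C3-C5 rises to a double bond. N1-C2 rises to a double bond. C5-N1 drops to a single bond.

The reactant holds a four-membered ring. Its ring atoms, going round, are C2, C3, C5 and N1. C2 is the saturated ring carbon and a stereocentre as drawn: it carries a methyl group and an acetoxy group, the latter joined through its single-bonded oxygen. C3 is a methylene carbon bonded to C2 and C5. C5 carries one hydrogen and is joined to N1 by the double bond of the ring. N1 is bonded to C2 as well.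

The product has no ring. It is an open chain in which C2 and C3 are the two ends of the sequence C3, C5, N1, C2. N1 now carries a vinyl group made of C5 and C3, and C2 keeps its methyl and acetoxy groups. The hydrogens stay where they are: two on C3, one on C5, none on C2 or N1. The drawing changes no bond in the acetoxy group or the methyl group.

The step drawn here, read from left to right, is a four-electron ring opening of a 1-azetine.

What remains to be worked out is the energy along the path of this bond change. The setting, unless another is named: electronic energy, B3LYP-D3(BJ)/def2-SVP, the gas phase, with a barrier measured from the minimum at the reactant end of the path. By bond order is meant the Wiberg bond order in the IAO basis, by charge the IAO charge.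

The bond to look at is C3-C2. The point at 4% of the stretch of the path in which the bonds change has an electronic energy at B3LYP-D3(BJ)/def2-SVP in the gas phase of 10.1 kcal/mol above the minimum at the reactant end of the path, with 1.74 Å for C3-C2 (bond order 0.90).

Where along the stretch does the transition state lie? The transition state is reached at 50% of the stretch of the path in which the bonds change.

How high does it stand? The climb comes out as a 28.1 kcal/mol barrier at B3LYP-D3(BJ)/def2-SVP in the gas phase, in electronic energy, above the minimum at the reactant end of the path. Beside it stands a 31.9 kcal/mol barrier at ωB97M-V/def2-TZVP//B3LYP-D3(BJ)/def2-SVP in the gas phase, in electronic energy, above the minimum at the reactant end of the path.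

What is its position when judged by the bond change? Judged by how far the bond change has come at the transition state, 50% (under 40% early, over 60% late), the transition state is central; the per cent of the stretch says where it lies on the way, which is another measure.

And where does C3-C2 pass the midpoint of its change? C3-C2 reaches half of its change at 50% of the stretch of the path in which the bonds change.

The path has a single stage.

The bond to look at is C3-C2. The point at 100% of the stretch of the path in which the bonds change has an electronic energy at B3LYP-D3(BJ)/def2-SVP in the gas phase of 12.1 kcal/mol above the minimum at the reactant end of the path, with 2.52 Å for C3-C2 (bond order 0.10).

The path goes on beyond the point at 100% of that stretch: the energy there is still 22.7 kcal/mol above the minimum at the product end of the path. The calculation finds a reaction energy of -10.6 kcal/mol at B3LYP-D3(BJ)/def2-SVP in the gas phase, in electronic energy, between the minima at the two ends of the path.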